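Start with the groups at the reacting atoms in `C[C:3](=[S:4])[O:1][c:9]1ccccc1C1CC1>>C[C:3]([S:4][c:9]1ccccc1C1CC1)=[O:1]`: C3 carries a methyl group, and C9 is a carbon of a benzene ring whose neighbouring ring carbon bears a cyclopropyl group. As drawn, from left to right, this step is a 1,3 shift of an aryl group from oxygen to sulfur in O-aryl thiono compounds. What does C9 have on its other side? The ring carbon there bears a hydrogen, and C9 itself bears none. What is the molecule on the left? It is a thiono ester of acetic acid: C3 has a double bond to S4 and a single bond to O1, and O1 is bonded to the ring at C9. And the molecule on the right? It is a thioester of acetic acid: C3 has a double bond to O1 and a single bond to S4, and S4 is bonded to the ring at C9. Do you see any formal charge on either side? You see none. Which bonds are new, and which are gone? C9-S4 is the new bond, and C9-O1 is lost: C9 passes from O1 to S4. What happens around C3? O1-C3 rises to a double bond. C3-S4 drops to a single bond. The geometries come from B3LYP-D3(BJ)/def2-SVP and stay the same at both levels; each reaction energy is taken between the reactant and the product, each at its lowest located minimum; electronic energies in the gas phase are used throughout. From B3LYP-D3(BJ)/def2-SVP to B3LYP-D3(BJ)/def2-TZVP this step's reaction energy goes from -10.5 kcal/mol to -12.8 kcal/mol; the shift is -2.3 kcal/mol. Among the 253 steps counted for this class, shifts run from -2.9 kcal/mol to -2.2 kcal/mol in eight cases of ten, with a median of -2.4 kcal/mol; this step, one of those counted, lies inside that span. On a further step of the class, take 2.4 kcal/mol off the value at B3LYP-D3(BJ)/def2-SVP, and the result estimates that step's reaction energy at B3LYP-D3(BJ)/def2-TZVP, with a margin of 0.5 kcal/mol, as far as that span reaches from the median; it is the shift's spread that the margin measures: how near either level comes to the true value is another matter. This step by the rule: -10.5 kcal/mol less 2.4 kcal/mol comes to -12.9 kcal/mol, where B3LYP-D3(BJ)/def2-TZVP gives -12.8 kcal/mol; the two values lie 0.1 kcal/mol apart, inside the margin; taken over unchanged, the value at B3LYP-D3(BJ)/def2-SVP would lie 2.3 kcal/mol from the one at B3LYP-D3(BJ)/def2-TZVP.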